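Let us begin with what the forecaster could see and what it could not. It had the two structures, the bonds that change, the level, the medium and the question; it had no number of the calculation. We put the same drawing on the board: `CC[N:4]=[N+:3]=[N-:8].CC(=O)OCC[C:5]#[CH:9]>>CC[n:4]1[n:3][n:8][c:5](CCOC(C)=O)[cH:9]1`. As drawn, from left to right, this step is a 1,3-dipolar cycloaddition of an azide to an alkyne. Partner A is `CC[N:4]=[N+:3]=[N-:8]`, which bears N3, N4 and N8, and partner B is `[CH:9]#[C:5]CCOC(C)=O`, which bears C5 and C9.

Now we read the drawing slowly. In partner A the ethyl group sits on N4, N3 stands in the middle of the nitrogen chain, and N8 is its free end. In partner B, C9 is the terminal carbon and carries the hydrogen, while C5 carries the two-carbon chain that leads to the ester group. Two new bonds form, N4-C9 and N8-C5, and these close a ring of five atoms: N4, N3, N8, C5 and C9. The ethyl group ends up on ring nitrogen N4, and the ester chain ends up on C5.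

What should a reader of these structures make of that? The forecaster reasoned that the ethyl group and the ester tether would perturb the reaction only weakly. Neither should conjugate with the azide or with the triple bond, so the pair was expected to behave like a plain alkyl azide and a plain terminal alkyne. The forecaster reasoned that both partners must bend before the orbitals overlap well, and that this distortion cost would dominate the barrier. The forecaster concluded that the step would be sluggish. The forecaster argued that the step would release a great deal of energy as the ring forms and the dipole is consumed. The transition state should then come early, with both forming bonds still long. Which of the two should be the shorter? The forecaster judged that C9 would be the freer carbon and the better target for N4. It expected N4-C9 to be the shorter bond, and N8-C5 should stay longer because C5 carries the alkyl tether.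

Now we turn to the optimised saddle point and take the new bonds one at a time. The optimised structure has N4-C9 measuring 2.15 Å at the transition state. The forecast of 2.17 Å for N4-C9 proved 0.02 Å too long, which counts as a hit. At the free end of the nitrogen chain, the calculation has N8-C5 measuring 2.21 Å. The forecast of 2.28 Å for N8-C5 proved 0.07 Å too long, which counts as a hit. N4-C9 at the transition state, 2.15 Å, is shorter than N8-C5, 2.21 Å. For scale, we set beside these N4-C9 measuring 1.36 Å at the product end of the path and N8-C5 measuring 1.36 Å.

How far have the bonds come? Bond orders are Wiberg bond orders in the IAO basis and charges are IAO charges, at B3LYP-D3(BJ)/def2-SVP. The forming bonds carry a bond order of 0.30 for N4-C9 at the transition state and a bond order of 0.29 for N8-C5. Among the bonds already in place we find a bond order of 1.46 for N4-N3, a bond order of 2.12 for N3-N8 and a bond order of 2.54 for C9-C5. N4-C9 has covered 23% of the way to its product bond order, and N8-C5 has covered 21% of the way to its product bond order. On average the two forming bonds stand at 22% of their change in bond order. The blind forecast that the transition state would be early holds: the saddle point is early. And the path as a whole? The path runs in one stage, and along the path N4-C9 and N8-C5 change together.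

What about the electrons? Counted partner by partner, the calculation finds a net charge of 0.02 e on partner A at the transition state and a net charge of -0.02 e on partner B at the transition state. At the first nitrogen we set a charge of -0.29 e on N4 at the reactant end of the path beside a charge of -0.19 e on N4 at the transition state. At the other end of the chain we set a charge of -0.23 e on N8 at the reactant end of the path beside a charge of -0.18 e on N8 at the transition state. On the frontier orbitals, the gap from the HOMO of partner A to the LUMO of partner B at B3LYP-D3(BJ)/def2-SVP, 7.3 eV, is larger than the gap from the HOMO of partner B to the LUMO of partner A at B3LYP-D3(BJ)/def2-SVP, 6.7 eV.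

Now the energies. Here the level is ωB97M-V/def2-TZVP//B3LYP-D3(BJ)/def2-SVP in the gas phase, energies are told in electronic energy and a barrier is measured from the separated molecules, save where something else is named. For the step as a whole, the calculation gives a reaction energy of -76.7 kcal/mol at ωB97M-V/def2-TZVP//B3LYP-D3(BJ)/def2-SVP in the gas phase, in electronic energy, between the separate, relaxed molecules of the two sides. Which partner pays for the distortion? The electronic distortion energy of partner A at B3LYP-D3(BJ)/def2-SVP in the gas phase, 19.0 kcal/mol, is larger than that of partner B, 9.3 kcal/mol. The 19.0 kcal/mol of electronic energy to distort partner A, the 9.3 kcal/mol of electronic energy to distort partner B and the electronic interaction energy of -16.2 kcal/mol between them add up to the barrier of 12.1 kcal/mol in electronic energy above the separated molecules at B3LYP-D3(BJ)/def2-SVP in the gas phase. Last comes the barrier itself. Keeping the structures of the saddle point and of the minima on both sides as B3LYP-D3(BJ)/def2-SVP gave them, the barrier in electronic energy above the separated molecules in the gas phase is 12.1 kcal/mol at B3LYP-D3(BJ)/def2-SVP, 19.5 kcal/mol at B3LYP/6-31G(d), 12.1 kcal/mol at PBE0-D3(BJ)/def2-SVP, 16.5 kcal/mol at ωB97X-D/def2-SVP and 18.7 kcal/mol at ωB97M-V/def2-TZVP. The blind forecast of 27.0 kcal/mol for the barrier in electronic energy above the separated molecules at ωB97M-V/def2-TZVP//B3LYP-D3(BJ)/def2-SVP in the gas phase proved 8.3 kcal/mol too high.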